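Which bonds have to be made and broken in this step: `C[N+:5]([B-:4](F)(F)[CH2:6][C:2](C1CC1)=[CH2:8])=[CH2:9]>>C[N:5]([B:4](F)F)[CH2:9][CH2:8][C:2](C1CC1)=[CH2:6]`?

C8-C9 has to be made, and C6-B4 has to be broken. As drawn, from left to right, this step is a transfer of the allyl group from boron to the imine carbon within the adduct of an allylborane with an imine, over a ring of six, giving an aminoborane.

Let us take the left side, one atom at a time. It is a single molecule, the adduct, with a formal negative charge on B4 and a formal positive charge on N5, and those two atoms are bonded to each other. N5 also has a double bond to C9, a methylene end, and C9 is the imine carbon. The allyl group is tied to B4 through C6, a methylene carbon. C6 has a single bond to C2, and C2 has a double bond to C8, the other methylene end. The right side is a single molecule too, the aminoborane, with no formal charge on any atom. There the allyl group is tied to C9 through C8, and C6 is the methylene end. Reading across the arrow, C8-C2 drops to a single bond, C2-C6 rises to a double bond, and N5-C9 drops to a single bond. At the reacting atoms, C2 carries a cyclopropyl ring, B4 carries two fluorine atoms, and N5 carries a methyl group.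

In this class one molecule becomes another; the two reaction energies told here are taken between the reactant and the product, each at its lowest located minimum, as the product side's energy less the reactant side's; everything here is at B3LYP-D3(BJ)/def2-SVP in the gas phase, the geometries and harmonic frequencies too; free energies are for ideal gases at 298.15 K, each species at 1 atm; the entropy term of a correction is minus that temperature times the change of entropy, so a loss of entropy gives it a plus sign. This step's reaction energy is -23.2 kcal/mol in electronic energy and -21.3 kcal/mol in free energy: a correction of +1.9 kcal/mol. The number of molecules stays the same, so translation and nearly all rotation carry over: the entropy term alone comes to +0.1 kcal/mol; the remaining +1.8 kcal/mol of the correction comes from zero-point energy and thermal enthalpy. Over all 17,607 computed steps in which one molecule becomes another, whatever their class, none larger than 26 non-hydrogen atoms, the corrections have their median at +0.1 kcal/mol; -1.6 kcal/mol to +3.1 kcal/mol holds four in five; so the rule by the count of molecules reads, for a step of no known class: its electronic reaction energy unchanged, with 3.0 kcal/mol as the margin. Taken by itself, this class has 192 counted steps with a median correction of +1.5 kcal/mol, and +0.5 kcal/mol to +2.6 kcal/mol holds four in five; this step's own correction lies inside that range. Knowing the class sharpens the estimate: add 1.5 kcal/mol to the electronic reaction energy of a further step to reach the one in free energy, margin 1.1 kcal/mol, and at least four in five of the counted corrections lie that near the median; it is the correction's spread that the margin measures: how accurate the reaction energy is at this level is another matter; a class whose margin is over half of its median (1.1 kcal/mol on 1.5 kcal/mol) settles the correction's sign in four cases of five and leaves its size between +0.5 kcal/mol and +2.6 kcal/mol: the sign carries over, the amount does not. On this step the rule by the count of molecules adds nothing: -23.2 kcal/mol against -21.3 kcal/mol computed, 1.9 kcal/mol apart, inside the count's margin of 3.0 kcal/mol. With the class's median instead, -23.2 kcal/mol plus 1.5 kcal/mol makes -21.7 kcal/mol, 0.4 kcal/mol away from the computed -21.3 kcal/mol, inside the class's margin of 1.1 kcal/mol; of the two the class's rule lands nearer.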